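`C1CC1[C:7]#[N+:9][O-:8].C[C:1]#[CH:4]`

The ring in which the bonds change has five atoms, C7, N9, O8, C1 and C4, in the reaction `C1CC1[C:7]#[N+:9][O-:8].C[C:1]#[CH:4]>>C[c:1]1[o:8][n:9][c:7](C2CC2)[cH:4]1`. The step drawn here, read from left to right, is a 1,3-dipolar cycloaddition of a nitrile oxide to an alkyne. On the left stand two molecules. One is the nitrile oxide `C1CC1[C:7]#[N+:9][O-:8]`, with a cyclopropyl group on C7, a triple bond C7-N9, a formal positive charge on N9 and a formal negative charge on O8. The other is propyne, `C[C:1]#[CH:4]`, whose triple bond C4-C1 has a hydrogen on C4 and a methyl group on C1. On the right stands one molecule, the isoxazole `C[c:1]1[o:8][n:9][c:7](C2CC2)[cH:4]1`, which carries no formal charges. Two bonds are new there. C7-C4 forms between the carbon bearing the cyclopropyl group and the carbon bearing the hydrogen, and O8-C1 forms at the carbon bearing the methyl group. No bond is gone as drawn: C7-N9 and C4-C1, triple on the left, are double in the Kekulé drawing of the isoxazole. The two reaction energies told here are taken between the separate, relaxed molecules of the two sides, as the product side's energy less the reactant side's; geometries, harmonic frequencies and energies are all computed at B3LYP-D3(BJ)/def2-SVP in the gas phase; the class is one in which two molecules become one. This step's reaction energy: -82.4 kcal/mol in electronic energy, -77.4 kcal/mol with zero-point energy; the correction is +5.0 kcal/mol. Zero-point energy is what vibrations hold even at absolute zero; where two molecules join, part of their translation and rotation turns into new vibrations, which add to the product side's zero-point energy. Leaving the class aside and counting all 22,029 computed steps in which two molecules become one, none larger than 28 non-hydrogen atoms, around a median of +4.5 kcal/mol, four in five of the corrections lie from +3.4 kcal/mol to +5.6 kcal/mol; so a step of no known class is estimated by its electronic reaction energy plus 4.5 kcal/mol, with 1.1 kcal/mol as the margin. That margin comes from the classes counted, most of them cycloadditions, and holds less often outside them. +4.7 kcal/mol is the median correction of 231 counted steps of this one class; four in five of them lie from +3.9 kcal/mol to +5.1 kcal/mol; this step lies inside that range. The reaction energy with zero-point energy of a further step of this class is estimated by its electronic reaction energy plus 4.7 kcal/mol, the margin being 0.8 kcal/mol (how far that range reaches from its median); a margin here is on the correction alone, not on the reaction energy's own accuracy. For this step the coarser estimate is -77.9 kcal/mol, the computed value -77.4 kcal/mol: 0.5 kcal/mol away, inside the coarser rule's margin of 1.1 kcal/mol. Worked with the class's median, -82.4 kcal/mol plus 4.7 kcal/mol comes to -77.7 kcal/mol, 0.3 kcal/mol from the computed -77.4 kcal/mol, inside the class's margin of 0.8 kcal/mol; here the class's rule comes nearer.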